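Question: which bonds does the step `[CH2:8]=[O+:3][O-:9].CO[C:4]1=[CH:6]CCC1=O>>CO[C@@:4]12C(=O)CC[C@@H:6]1[O:9][O:3][CH2:8]2` make, which does it lose, and what stands on each of its two sides?

The step drawn here, read from left to right, is a 1,3-dipolar cycloaddition of a carbonyl oxide to an alkene.

Two bonds form: C8-C4 joins the carbon end of the dipole to the alkene carbon C4, and O9-C6 joins the oxygen end of the dipole to the alkene carbon C6. In the same step, C8-O3 drops to a single bond and C4-C6 drops to a single bond. On the left stands the carbonyl oxide `[CH2:8]=[O+:3][O-:9]`, a chain of C8, O3 and O9 with a formal positive charge on O3 and a formal negative charge on O9; C8 is a methylene end with two hydrogens. Its partner `CO[C:4]1=[CH:6]CCC1=O` is a five-membered ring ketone with a double bond in the ring next to the ketone carbon. C4 bears a methoxy group and is bonded to the ketone carbon; C6 bears one hydrogen and is bonded to a ring methylene. On the right stands one molecule, `CO[C@:4]12[CH2:8][O:3][O:9][C@H:6]1CCC2=O`, a bicyclic ketone of two five-membered rings. These rings share the edge between C4 and C6. The new ring runs from C4 through C8, O3, O9 and C6 back to C4, and neither of its oxygens bears a formal charge. C4 and C6 are both drawn as stereocentres.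

One set of geometries, optimised at B3LYP-D3(BJ)/def2-SVP, serves both levels; all energies are electronic energies in the gas phase; a reaction energy is the difference between the separate, relaxed molecules of the two sides. From B3LYP-D3(BJ)/def2-SVP to ωB97M-V/def2-TZVP this step's reaction energy goes from -59.0 kcal/mol to -63.2 kcal/mol: a shift of -4.2 kcal/mol. Within the class, over 241 counted steps, the shift has a median of -4.2 kcal/mol, eight of ten from -5.1 kcal/mol to -3.0 kcal/mol; this step is among those counted and lies inside that span. Given a further step of the class, the estimate of the reaction energy at ωB97M-V/def2-TZVP is the value at B3LYP-D3(BJ)/def2-SVP less 4.2 kcal/mol, allowing 1.2 kcal/mol, that span's farthest reach from its median; the margin is on the shift between the two levels alone, not on how accurate either level is. On this step -59.0 kcal/mol less 4.2 kcal/mol gives -63.2 kcal/mol, which is the value computed at ωB97M-V/def2-TZVP to the tenth.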